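Look at what sits at the reacting atoms of this step: `COC(=O)[C:2]#[N+:6][N-:3]C.c1cncc(C[C:9]#[CH:1])c1>>COC(=O)[c:2]1[n:6][n:3](C)[c:9](Cc2cccnc2)[cH:1]1`. The step drawn here, read from left to right, is a 1,3-dipolar cycloaddition of a nitrile imine to an alkyne.

The nitrile imine `C[N-:3][N+:6]#[C:2]C(=O)OC` has a reacting end at each side of its central nitrogen, N6. One end is the carbon C2, which carries a methyl ester group. The other end is the nitrogen N3, which carries a methyl group. As drawn, N6 bears a plus charge and N3 a minus charge, and C2-N6 is a triple bond. The alkyne `[CH:1]#[C:9]Cc1cccnc1` is a terminal one, with its triple bond between C1 and C9. C1 bears a hydrogen. C9 bears a methylene group, and that methylene links it to a pyridine ring, at the carbon two atoms round from the ring nitrogen.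

The right-hand side is one molecule, the pyrazole `COC(=O)[c:2]1[cH:1][c:9](Cc2cccnc2)[n:3](C)[n:6]1`, with a ring of five atoms made up of C2, N6, N3, C9 and C1. Two bonds form, and the drawing fixes which ends meet. The new bond C2-C1 ties the ester-bearing carbon to the hydrogen-bearing alkyne carbon. The new bond N3-C9 ties the methyl-bearing nitrogen to the alkyne carbon with the methylene group. On the right-hand side, C2-N6 and C1-C9 are both drawn as aromatic ring bonds. The drawn charges on N6 and N3 are gone, and no atom leaves.

Energies, geometries and harmonic frequencies alike come from B3LYP-D3(BJ)/def2-SVP, gas phase; in this class two molecules become one; both reaction energies are taken between the separate, relaxed molecules of the two sides, the reactant side's energy being taken off the product side's; 298.15 K, every species an ideal gas at 1 atm. For this step the calculation gives a reaction energy of -115.7 kcal/mol in electronic energy and of -95.3 kcal/mol in free energy: its correction is +20.4 kcal/mol. By itself the entropy term is +16.0 kcal/mol: of two molecules' translation and rotation only one molecule's is left in the product; beside the entropy term stands +4.4 kcal/mol of zero-point energy and thermal enthalpy. For the 22,021 computed steps of whatever class in which two molecules become one, the largest with 28 non-hydrogen atoms, the correction has a median of +18.1 kcal/mol, and four in five lie between +16.1 kcal/mol and +19.7 kcal/mol; where no class is known, add 18.1 kcal/mol to the electronic reaction energy and keep a margin of 2.0 kcal/mol. The margin is too narrow for some kinds of joining, though, whose correction is only about 15 kcal/mol. For the 384 steps counted in this class alone the correction has a median of +20.0 kcal/mol and spans +18.5 kcal/mol to +21.5 kcal/mol in four cases of five; this step's own correction lies inside that range. For a further step of the class: add 20.0 kcal/mol to its electronic reaction energy to obtain the one in free energy; margin 1.5 kcal/mol (how far that range reaches from its median); both margins are on the correction between the two kinds of energy, neither on the level's own error. This step by the coarser rule: -97.6 kcal/mol, against -95.3 kcal/mol from the calculation, a gap of 2.3 kcal/mol, outside that rule's margin of 2.0 kcal/mol. By the class's rule the estimate is -115.7 kcal/mol plus 20.0 kcal/mol, or -95.7 kcal/mol: a gap of 0.4 kcal/mol to the computed -95.3 kcal/mol, inside that rule's margin of 1.5 kcal/mol; here the class's rule comes nearer.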